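In `C[N:7]([SiH3:9])[CH:4]=[O:8]` the nitrogen N7 carries a methyl group and a silyl group, and the carbon C4 between N7 and O8 carries a hydrogen. In `C[N:7]([SiH3:9])[C:4](=[O:8])c1cccc(F)c1` that same C4 carries a 3-fluorophenyl group, and every other atom stays as it was. The reaction of the hydrogen member is drawn as `C[N:7]([SiH3:9])[CH:4]=[O:8]>>C/[N:7]=[CH:4]/[O:8][SiH3:9]`. Si9 moves from N7 to O8, so Si9-O8 forms and Si9-N7 breaks. N7-C4 gains double-bond character and C4-O8 drops to a single bond. The varied group stands on C4, next to N7 and O8, the two atoms that silicon leaves and reaches.

What should the aryl group do to this shift? The forecaster pictured the hydrogen member as a small planar amide with strong delocalization of the nitrogen lone pair into the carbonyl. The forecaster thought that the groups on N7 would twist the aryl member out of that plane. It reasoned that this twisted reactant would lose some delocalization and sit higher in energy, which should shorten the climb. The forecaster also expected the ring to conjugate with C4 as N7-C4 took on double-bond character. It thought that the ring would spread the partial positive charge on the N7-C4-O8 fragment. The meta fluorine was thought to trim this benefit only slightly. The forecaster concluded that the 3-fluorophenyl member would have the lower barrier, and it expected a gap of a definite size.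

Unless something else is named, an energy here is an electronic energy at ωB97M-V/def2-TZVP on geometries from B3LYP-D3(BJ)/def2-SVP in the gas phase, and a barrier is counted from the reactant at its lowest located minimum. On the direction of the effect, the blind forecast that the 3-fluorophenyl member would have the lower barrier holds: the barrier in electronic energy above the reactant at its lowest located minimum at ωB97M-V/def2-TZVP//B3LYP-D3(BJ)/def2-SVP in the gas phase for the 3-fluorophenyl member, 10.1 kcal/mol, is lower than that for the hydrogen member, 13.9 kcal/mol. The blind forecast of 2.0 kcal/mol for the gap by which the 3-fluorophenyl member would lie below the other, both barriers taken in electronic energy above the reactant at its lowest located minimum at ωB97M-V/def2-TZVP//B3LYP-D3(BJ)/def2-SVP in the gas phase, came out 1.8 kcal/mol too small, which counts as a hit. In the calculation, the barrier in electronic energy above the reactant at its lowest located minimum at ωB97M-V/def2-TZVP//B3LYP-D3(BJ)/def2-SVP in the gas phase of the 3-fluorophenyl member lies 3.8 kcal/mol below that of the hydrogen member.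

What do the two transition states look like? C4 is bonded to O8, and the forming bond Si9-O8 is the one to look at next. The optimised structures have Si9-O8 at 1.95 Å at the transition state of the hydrogen member and Si9-O8 at 1.92 Å at the transition state of the 3-fluorophenyl member. By bond order is meant the Wiberg bond order in the IAO basis, at B3LYP-D3(BJ)/def2-SVP. The breaking bond Si9-N7 and the progress of each bond can now be set side by side: the two members are about the same in the Si9-N7 distance, the share of its change in bond order that Si9-O8 has made and the share of its change in bond order that Si9-N7 has made, all at the transition state. The transition state is central in both members.

Where does the step end? The reaction energy in electronic energy between the separate, relaxed molecules of the two sides at ωB97M-V/def2-TZVP//B3LYP-D3(BJ)/def2-SVP in the gas phase for the hydrogen member, 2.6 kcal/mol, and that for the 3-fluorophenyl member, 3.0 kcal/mol, are about the same.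

How far does the effect hang on the level? Last comes the same pair of barriers at the level of the geometries, where the barrier in electronic energy above the reactant at its lowest located minimum at B3LYP-D3(BJ)/def2-SVP in the gas phase for the 3-fluorophenyl member, 11.9 kcal/mol, is lower than that for the hydrogen member, 16.5 kcal/mol.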